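`CS[C:7](=[S:5])[O:8][c:6]1cccc(-c2ncco2)c1`

You have two labelled bonds to watch in this case, C6-S5 and C6-O8, and here is the reaction that holds them: `CS[C:7](=[S:5])[O:8][c:6]1cccc(-c2ncco2)c1>>CS[C:7]([S:5][c:6]1cccc(-c2ncco2)c1)=[O:8]`. As drawn, from left to right, this step is a 1,3 shift of an aryl group from oxygen to sulfur in O-aryl thiono compounds.

What do you see on the left? Start at C7, a carbon with three partners: a methylthio group, S5 through a double bond, and O8 through a single bond. O8 is also bonded to C6, a carbon of a benzene ring. What sits around C6? It bears no hydrogen, and each of its two ring neighbours bears one. Where is the other substituent of that ring? It stands meta to C6: an oxazole ring, joined through the carbon that lies between its nitrogen and its oxygen. The benzene ring has six carbons, and the oxazole ring has five members.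

Now look at the right. Which bond is new? C6-S5 forms, and it links the ring carbon to the sulfur atom. Which bond is gone? C6-O8 breaks, and O8 ends up bonded to a single partner. What happens around C7? O8-C7 rises to a double bond, and C7-S5 drops to a single bond. What molecule do you have on this side? C7 is now a carbonyl carbon between two sulfur atoms: S5, which bears the aryl group, and the sulfur of the methylthio group.

The two levels differ in how the energy is computed, not in the structures: the geometries are those of B3LYP-D3(BJ)/def2-SVP; by reaction energy is meant the difference between the reactant and the product, each at its lowest located minimum; the energies are electronic, in the gas phase. This step's reaction energy is -13.3 kcal/mol at B3LYP-D3(BJ)/def2-SVP and -14.8 kcal/mol at ωB97M-V/def2-TZVP; that is a shift of -1.5 kcal/mol. Within the class, over 253 counted steps, the median shift is -1.4 kcal/mol and eight of ten fall between -1.9 kcal/mol and -1.0 kcal/mol; among those counted, this step lies inside that span. On a further step of the class, its reaction energy at B3LYP-D3(BJ)/def2-SVP less 1.4 kcal/mol stands for the one at ωB97M-V/def2-TZVP; 0.5 kcal/mol is the margin (how far that span reaches from its median); such a margin covers the move from one level to the other and says nothing of the error left at the second. For this step the rule yields -13.3 kcal/mol less 1.4 kcal/mol, that is -14.7 kcal/mol; at ωB97M-V/def2-TZVP the calculation gives -14.8 kcal/mol; the two values lie 0.1 kcal/mol apart, inside the margin; taken over unchanged, the value at B3LYP-D3(BJ)/def2-SVP would lie 1.5 kcal/mol from the one at ωB97M-V/def2-TZVP.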